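`C[C@H:8]1[O:5][C@H:2]1C=O`

Let us start with the ring in which the bonds change: at the saddle point the reacting atoms close a ring of three atoms, namely C2, H2 and C8. We draw the starting material, `C[C@H:8]1[O:5][C@H:2]1C=O`. It is a three-membered ether ring made of C8, O5 and C2. C8 carries a methyl group and one hydrogen atom; C2 carries the aldehyde group and H2.

Now we look across the arrow at `C[CH2:8][O+:5]=[C:2]=C[O-]`. The chain is open. C8 now holds the former H2 next to the hydrogen atom it already had, and it is still tied to O5. C2 has no hydrogen left. Let us list what that asks of the bonds. C2-H2 breaks. C8-H2 forms. C8-C2 breaks, and with it the ether ring opens. O5 stays joined to both carbon atoms, O5-C2 rises to a double bond, as does the bond from C2 to the aldehyde carbon, and the aldehyde's carbon-oxygen bond drops to a single bond, with a positive formal charge drawn on O5 and a negative one on the oxygen atom that belonged to the aldehyde group. So a hydrogen atom walks from one carbon to its neighbour in the same step in which the link between these two carbons goes.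

What does such a step cost, and where does the open chain lie against the ring we began with? Before we write any energy on the board we fix our convention: unless something else is named, an energy here is an electronic energy at B3LYP-D3(BJ)/def2-SVP in the gas phase, and a barrier is counted from the minimum at the reactant end of the path. The geometries come from that level, saddle point and both minima alike. For the climb the calculation gives a barrier of 76.9 kcal/mol in electronic energy above the minimum at the reactant end of the path at B3LYP-D3(BJ)/def2-SVP in the gas phase. For the far end of the path it gives a reaction energy of 43.3 kcal/mol in electronic energy between the minima at the two ends of the path at B3LYP-D3(BJ)/def2-SVP in the gas phase.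

Here is the question we really want to put to ourselves. How much do these two numbers move when we keep the structures and change only the level at which we evaluate them?

We begin with the neighbour closest in name. The calculation then gives a barrier of 77.5 kcal/mol in electronic energy above the minimum at the reactant end of the path at B3LYP/def2-SVP//B3LYP-D3(BJ)/def2-SVP in the gas phase. Set against our starting value, going from B3LYP-D3(BJ)/def2-SVP to B3LYP/def2-SVP//B3LYP-D3(BJ)/def2-SVP, in electronic energy in the gas phase, moves the barrier, counted from the minimum at the reactant end of the path, by 0.6 kcal/mol, which counts as about the same. The far end of the path comes with a reaction energy of 43.7 kcal/mol in electronic energy between the minima at the two ends of the path at B3LYP/def2-SVP//B3LYP-D3(BJ)/def2-SVP in the gas phase.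

Next we change the functional and the basis set. The calculation gives a barrier of 77.7 kcal/mol in electronic energy above the minimum at the reactant end of the path at M06-2X/def2-TZVP//B3LYP-D3(BJ)/def2-SVP in the gas phase, and going from B3LYP-D3(BJ)/def2-SVP to M06-2X/def2-TZVP//B3LYP-D3(BJ)/def2-SVP, in electronic energy in the gas phase, moves the barrier, counted from the minimum at the reactant end of the path, by 0.9 kcal/mol, which counts as about the same. Across the step it gives a reaction energy of 47.9 kcal/mol in electronic energy between the minima at the two ends of the path at M06-2X/def2-TZVP//B3LYP-D3(BJ)/def2-SVP in the gas phase.

One functional remains on our board. Across the step the calculation gives a reaction energy of 45.3 kcal/mol in electronic energy between the minima at the two ends of the path at ωB97M-V/def2-TZVP//B3LYP-D3(BJ)/def2-SVP in the gas phase. For the climb it gives a barrier of 76.0 kcal/mol in electronic energy above the minimum at the reactant end of the path at ωB97M-V/def2-TZVP//B3LYP-D3(BJ)/def2-SVP in the gas phase. Against the geometry's own level, going from B3LYP-D3(BJ)/def2-SVP to ωB97M-V/def2-TZVP//B3LYP-D3(BJ)/def2-SVP, in electronic energy in the gas phase, moves the barrier, counted from the minimum at the reactant end of the path, by 0.9 kcal/mol, which counts as about the same.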